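What the drawing shows is this: `C1CN(CC1)Cc1ccc([c:9]c1OC[CH:7]=[CH2:3])/C=N/Nc1ccnc2cc(ccc21)Cl>>c1c2nccc(c2ccc1Cl)N/N=C/c1[c:9]2[CH2:3][CH:7]COc2c(CN2CCCC2)cc1`. C9 is the ring carbon that bears the open valence. One of its neighbours carries the ether oxygen of the allyl group, and the other carries the side chain with the carbon-nitrogen double bond. Beyond the oxygen-bearing carbon stands the ring carbon with the pyrrolidinylmethyl group. In the allyl group, C7 is the inner alkene carbon, joined to the methylene group on the oxygen, and C3 is the terminal alkene carbon. The drawing shows a closure of a six-membered ring by an aryl radical onto an allyl group.

What has to change? C3-C9 forms, and no drawn bond breaks. C3-C7, a double bond in the reactant, becomes single in the product, where the open valence is drawn on C7. None of this tells us what the saddle point looks like. How close do C3 and C9 have to come, and how much has the alkene bond stretched there?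

The computation gives a C3-C9 separation of 2.31 Å in the transition state, and a C3-C7 distance of 1.35 Å at the saddle. Against which values are those lengths to be read? The optimised structures give C3-C7 at 1.32 Å at the reactant end of the path and a C3-C7 distance of 1.48 Å at the path's product end, alongside a C3-C9 distance of 1.51 Å at the path's product end.

A geometry alone leaves the cost unknown, so what is the barrier, and where does the step finish? Now the energies: the zero is the minimum at the start of the path, with gas-phase electronic energy. Behind both energies and geometries stands a neural network potential, OrbMol v2. The climb comes out as an 8.9 kcal/mol barrier. For the balance of the whole step, the calculation returns a reaction energy that comes to -35.7 kcal/mol from the first minimum to the last. The path was followed from one starting conformer. The potential stands in for ωB97M-V with def2-TZVPD.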